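`[CH3:5][OH:8].COC[C:2](c1cccc(C(F)(F)F)c1)=[O:1]`

Start with what sits on the reacting atoms. The carbonyl carbon C2 of the ketone carries two groups besides O1: a methoxymethyl arm, whose methylene stands next to C2 and bears the ether oxygen, and a phenyl ring with a trifluoromethyl group meta to the ring carbon bonded to C2. C2 and O1 carry no hydrogen as drawn. On the other partner, methanol, C5 bears three hydrogens, H5 among them, and O8 bears H8. The reaction as drawn: `[CH3:5][OH:8].COC[C:2](c1cccc(C(F)(F)F)c1)=[O:1]>>[CH2:5]=[O:8].COC[C@@H:2](c1cccc(C(F)(F)F)c1)[OH:1]`. The step drawn here, read from left to right, is an uncatalysed transfer of two hydrogens from an alcohol to a carbonyl group.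

Take the methanol side. H5-C5 breaks and O8-H8 breaks, and C5-O8 rises to a double bond. C5 keeps its two other hydrogens, and this partner becomes formaldehyde, `[CH2:5]=[O:8]`. Now the ketone side, where the product is `COC[C@H:2]([OH:1])c1cccc(C(F)(F)F)c1`. H5-C2 forms, H8-O1 forms, and C2-O1 drops to a single bond, which leaves a secondary alcohol whose C2 is a stereocentre, drawn as one enantiomer. Note where each hydrogen starts and ends: H5 goes from carbon to carbon, H8 from oxygen to oxygen. Every change in the step involves these two hydrogens or the two carbon-oxygen bonds. No carbon-carbon bond forms or breaks, and no ring forms or opens. The methoxymethyl arm and the substituted phenyl ring stay as drawn on both sides of the arrow.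

The geometries come from B3LYP-D3(BJ)/def2-SVP; the barriers, electronic energies in the gas phase, count from the separated molecules. At B3LYP/def2-SVP this step's barrier is 26.1 kcal/mol, at B3LYP-D3(BJ)/def2-SVP 22.0 kcal/mol: a move by -4.1 kcal/mol. Of its class 38 steps are computed alike: for them that move has a median of -4.9 kcal/mol, and eight of ten lie between -7.0 kcal/mol and -4.0 kcal/mol: this step lies inside that span. Add the class's median to a barrier at B3LYP/def2-SVP: in eight of ten or more of these steps the sum lay within 2.1 kcal/mol of the barrier at B3LYP-D3(BJ)/def2-SVP; on a next step of the class allow for as much. For this step too the sum came within the allowance: 21.2 kcal/mol, 0.8 kcal/mol from its barrier at B3LYP-D3(BJ)/def2-SVP. With the geometries unchanged, a better level, ωB97M-V/def2-TZVP, gives this step a barrier of 30.7 kcal/mol.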